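`Clc1ccc([C:2]#[N+:3][S-:9])cc1.c1coc([C:5]#[CH:4])c1`

The bonds to be made are C2-C4 and S9-C5, the triple bonds to be given up are C2-N3 and C4-C5, and the drawing holds them all: `Clc1ccc([C:2]#[N+:3][S-:9])cc1.c1coc([C:5]#[CH:4])c1>>Clc1ccc(-[c:2]2[n:3][s:9][c:5](-c3ccco3)[cH:4]2)cc1`. The step drawn here, read from left to right, is a 1,3-dipolar cycloaddition of a nitrile sulfide to an alkyne.

The left-hand molecule, `[S-:9][N+:3]#[C:2]c1ccc(Cl)cc1`, is the nitrile sulfide. Its chain of three reacting atoms runs C2, N3, S9: C2 is triply bonded to N3, N3 carries a formal positive charge, and S9 carries a formal negative charge and has N3 as its sole bonded neighbour. Beyond its bond to N3, C2 bears a benzene ring, and that ring has a chlorine atom at the para position, opposite the ring carbon attached to C2. The right-hand molecule, `[CH:4]#[C:5]c1ccco1`, is the alkyne, and a terminal one: C4 bears a hydrogen atom, and C5 bears a furan ring, joined through the ring carbon next to the furan oxygen.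

The drawing also fixes which end meets which. The carbon end of the nitrile sulfide, C2, meets the hydrogen-bearing alkyne carbon C4, and the sulfur end, S9, meets the furan-bearing alkyne carbon C5. N3 gains no new partner and stays between C2 and S9.

The product, `Clc1ccc(-[c:2]2[cH:4][c:5](-c3ccco3)[s:9][n:3]2)cc1`, is an isothiazole. New in it is a five-membered ring of C2, N3, S9, C5 and C4, closed by C2-C4 and S9-C5, and the formal charges are gone. C2-N3 and C4-C5 are now ring bonds in place of triple bonds. C2 bears the chlorophenyl group, C5 bears the furan ring, and C4 keeps its hydrogen.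

Both barriers are electronic energies in the gas phase, counted from the separated molecules, on geometries from B3LYP-D3(BJ)/def2-SVP. At B3LYP-D3(BJ)/def2-SVP this step's barrier is 6.1 kcal/mol, at B3LYP-D3(BJ)/def2-TZVP 8.7 kcal/mol: a move by +2.6 kcal/mol. The class's own record, 298 steps computed alike: a median move of +2.4 kcal/mol, eight of ten from +1.8 kcal/mol to +3.4 kcal/mol: this step lies inside that span. Add the class's median to a barrier at B3LYP-D3(BJ)/def2-SVP: in eight of ten or more of these steps the sum lay within 1.0 kcal/mol of the barrier at B3LYP-D3(BJ)/def2-TZVP; on a next step of the class allow for as much. This step's own sum, 8.5 kcal/mol, misses its barrier at B3LYP-D3(BJ)/def2-TZVP by 0.2 kcal/mol: within the allowance.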